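Which bonds change in this step, and how do I read the reaction energy given for it?

Start with the groups at the reacting atoms, which the drawing shows: `F[C:3]F.CN(C)C(=O)[C:5]1=[CH:7]CCC1>>CN(C)C(=O)[C@:5]12CCC[C@H:7]1[C:3]2(F)F`. As drawn, from left to right, this step is an addition of a singlet carbene to an alkene (cyclopropanation).

The left side holds two molecules. One is difluorocarbene, in which C3 carries two fluorine atoms and, as drawn, has those two bonds and no others. The other is a cyclopentene: a five-membered carbon ring with one double bond, C5-C7. C5 carries the dimethylamide group, attached through its carbonyl carbon, and has no hydrogen. C7, the other end of the double bond, carries one hydrogen.

The right side holds one molecule, a bicyclic amide. Two bonds are new, and both start at the carbene carbon: C3-C5 forms, and C3-C7 forms. No bond breaks as drawn, and C5-C7 drops to a single bond. C3, C5 and C7 now make up a three-membered ring, and this ring shares the C5-C7 edge with the five-membered ring. The product is drawn with a defined configuration at C5 and at C7, and each of these two carbons is a ring-fusion atom.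

For both reaction energies the reactant side's energy is taken off the product side's: a difference between the separate, relaxed molecules of the two sides; the class is one in which two molecules become one; geometries, harmonic frequencies and energies are all computed at B3LYP-D3(BJ)/def2-SVP in the gas phase. In electronic energy the reaction energy is -57.4 kcal/mol, with zero-point energy -53.2 kcal/mol: this step's correction comes to +4.2 kcal/mol. Every vibration keeps some energy even at absolute zero, its zero-point energy; one molecule made from two has more vibrations than the two had together. Over all 22,029 computed steps in which two molecules become one, whatever their class, none larger than 28 non-hydrogen atoms, +4.5 kcal/mol is the median correction, and from +3.4 kcal/mol to +5.6 kcal/mol lie four in five; so a step of no known class is estimated by its electronic reaction energy plus 4.5 kcal/mol, with 1.1 kcal/mol as the margin. That margin comes from the classes counted, most of them cycloadditions, and holds less often outside them. In this class by itself 134 steps are counted: a median correction of +4.0 kcal/mol, with four in five from +3.6 kcal/mol to +4.3 kcal/mol; this step's own correction lies inside that range. The reaction energy with zero-point energy of a further step of this class is estimated by its electronic reaction energy plus 4.0 kcal/mol, the margin being 0.4 kcal/mol, that range's farthest reach from its median; it is the correction's spread that the margin measures: how accurate the reaction energy is at this level is another matter. This step by the coarser rule: -52.9 kcal/mol, against -53.2 kcal/mol from the calculation, a gap of 0.3 kcal/mol, inside that rule's margin of 1.1 kcal/mol. The class's rule, worked likewise: -57.4 kcal/mol plus 4.0 kcal/mol gives -53.4 kcal/mol, 0.2 kcal/mol from the computed -53.2 kcal/mol, inside the class's margin of 0.4 kcal/mol; here the class's rule comes nearer.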